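`COc1ccc([C@@H:3]2[CH:8]=[C:9](C(F)(F)F)[O:6]2)cc1`

The bonds to be made and broken lie among O6, C3, C8 and C9, and the labelled drawing places them: `COc1ccc([C@@H:3]2[CH:8]=[C:9](C(F)(F)F)[O:6]2)cc1>>COc1ccc(/[CH:3]=[CH:8]/[C:9](C(F)(F)F)=[O:6])cc1`. As drawn, from left to right, this step is a four-electron ring opening of a 2H-oxete. The reactant is a neutral four-membered ring in which O6 links C3 to C9, and C8 joins C3 and C9 on the other side. C3 is the saturated ring carbon: it carries one hydrogen and a para-methoxyphenyl group, and it is a stereocentre with a defined configuration in the drawing. C8 carries one hydrogen and is joined to C9 by the ring's double bond. C9 carries the trifluoromethyl group and O6, and no hydrogen. The product is an open chain, an enone in which the para-methoxyphenyl group stands on C3 and the trifluoromethyl group on the carbonyl carbon C9. The one bond that breaks is O6-C3, the single bond between the ring oxygen and the carbon bearing the aryl group. O6-C9, single in the ring, rises to a double bond. C8-C3 rises to a double bond, drawn with the aryl group and C9 trans across it. C9-C8 drops to a single bond. C3 is an alkene carbon in the product, and the stereocentre of the reactant is gone. The level is B3LYP-D3(BJ)/def2-SVP throughout, and the kind of energy is electronic; the geometries are those optimised in the gas phase, and a solvent model enters by single-point energies on them; barriers are heights above the reactant at its lowest located minimum. For this step a barrier of 12.4 kcal/mol in the gas phase stands beside one of 10.9 kcal/mol in a conductor-like polarizable continuum model of toluene, and the shift is -1.5 kcal/mol. Across the 318 steps counted in this class, the shift of the barrier has -0.9 kcal/mol as its median and -1.3 kcal/mol to -0.4 kcal/mol as the span of eight in ten; this step belongs to those counted and lies below that span. When a further step of the class is taken up, the barrier in the conductor-like model of toluene is estimated as the one in the gas phase less 0.9 kcal/mol; that estimate has a margin of 0.5 kcal/mol, the span's greatest distance from the median; what the margin covers is the shift's spread among the counted steps, not a model's error; with 0.5 kcal/mol of margin on 0.9 kcal/mol, eight cases of ten share the sign of the shift, while its size runs from -1.3 kcal/mol to -0.4 kcal/mol. For the step at hand, 12.4 kcal/mol less 0.9 kcal/mol gives 11.5 kcal/mol; the barrier computed in the conductor-like model of toluene is 10.9 kcal/mol, so that 0.6 kcal/mol lies between the two, outside the margin; had nothing been taken off, 1.5 kcal/mol would lie between the two.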